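Seeing the structures, the forecaster thought at once of the ring that carries the ether oxygen. The reaction is `[cH:7]1[c:4]([O:8][C:3](C)(C)[CH:6]=[CH2:1])c(N2CCCC2)cc[c:5]1-c1oc2c(cc(C)c(c2)C)c(=O)c1O>>c1(c(C)cc2c(c(c([C:5]3[C@H:7]([C:4](C(=CC=3)N3CCCC3)=[O:8])[CH2:1][CH:6]=[C:3](C)C)oc2c1)O)=O)C`. The drawing shows the Claisen rearrangement of an allyl aryl ether.

In the reactant, O8 links the ring carbon C4 to C3. C3 bears two methyl groups and a vinyl group made up of C6 and C1. C7 is the ring carbon between C4 and C5, and it carries a hydrogen. The pyrrolidine nitrogen stands on the other ring carbon next to C4. As drawn, C3-O8 breaks and C1-C7 forms. O8-C4 becomes a double bond, C6-C3 rises to a double bond, and C1-C6 turns into a single bond. In the product, C4 is a carbonyl carbon and C7 carries a hydrogen and the new chain.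

The forecaster reasoned that the aromatic character lost in the product would keep the barrier high. Two features should lower it. The forecaster argued that tertiary C3 would form a weak bond to O8 and would stabilise a developing positive charge. The forecaster reasoned that the pyrrolidine nitrogen would push electrons into the ring and would help an ionic, dissociative character. The forecaster inferred its barrier from these opposing effects. At the saddle point, C3-O8 was expected to be stretched beyond its length in simple allyl ethers because the tertiary centre should leave easily. C1-C7 was expected to be long because the aromatic ring should resist attack. The forecaster concluded that bonding at C1-C7 would be less developed than cleavage at C3-O8.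

The origin of the energies and structures is OrbMol v2, which is a neural network potential. Throughout, barriers start from the minimum at the start of the path, as gas-phase electronic energy. The rearrangement has a 31.3 kcal/mol barrier. The blind forecast of 29.0 kcal/mol for the barrier turned out 2.3 kcal/mol too low. The overall step carries a reaction energy of 3.7 kcal/mol between the two end minima. The path was followed from a single starting conformer.

The bond orders are Wiberg values, taken from GFN2-xTB. The saddle point shows a C1-C7 bond order of 0.35 in the transition state and a C3-O8 bond order of 0.27. Around these two bonds, the oxygen and allyl positions give an O8-C4 bond order of 1.45 and a C6-C3 bond order of 1.42. The remaining three bonds on record show a C4-C7 bond order of 1.22, a C7-C5 bond order of 1.21 and a C1-C6 bond order of 1.47.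

The breaking bond comes next, with a C3-O8 separation of 1.46 Å at the path's start and C3-O8 measuring 2.11 Å in the transition state. The forecast of 2.40 Å for C3-O8 was 0.29 Å too long. For the new bond, the optimised structures have C1-C7 measuring 2.16 Å at the transition state and C1-C7 measuring 1.56 Å in the path's last minimum. The blind forecast of 2.45 Å for C1-C7 at the saddle was 0.29 Å too long. The potential aims to copy ωB97M-V/def2-TZVPD. To match DFT on similar steps, the energy of the saddle point was lowered by three tenths of a kcal/mol.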